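The reaction `C[C:5](O)([C-:1]=[NH2+:8])/[C:6](O)=C\N>>C/[C:5](O)=[C:1](\[C:6](O)=C/N)[NH2:8]` starts from an open-chain molecule in which C5 bears a methyl group and a hydroxyl group, and its neighbour C6 bears a hydroxyl group and a double bond to a carbon that carries an amino group. A class here gathers steps in which the same bonds change; in this step a carbon-carbon bond forms, a carbon-carbon bond breaks, a carbon-carbon single bond becomes a double bond and a carbon-nitrogen double bond becomes a single bond; its fellow members are steps that start from one molecule, from a public data set, recomputed here. Of a structure only the changing bonds, and which of them have an atom in common, decide on membership; 10 non-hydrogen atoms is the largest member's size. C5 is also bonded to C1, which carries a formal negative charge and a double bond to N8; N8 has two hydrogens and a formal positive charge. C1 and C6 are both attached to C5 and not to each other, so a new bond between them links two neighbours of one atom. C6-C1 forms and C6-C5 breaks, which carries the alkenyl unit headed by C6 from C5 across to C1. C1-N8 drops to a single bond, and C1-C5 rises to a double bond. At the saddle point C1, C5 and C6 form a three-membered ring, and N8 lies outside it. The product is a neutral diene with no formal charges: its new C1-C5 double bond joins C5, bearing the methyl and hydroxyl groups, to C1, which now bears C6 and the amino group of N8. On geometries from B3LYP-D3(BJ)/def2-SVP throughout: electronic energies in the gas phase, with barriers from the minimum at the reactant end of the path. This step's barrier is 23.2 kcal/mol at B3LYP-D3(BJ)/def2-SVP and 25.7 kcal/mol at ωB97M-V/def2-TZVP: it moves by +2.5 kcal/mol. Over 137 steps of the class, computed alike, that change has a median of +3.5 kcal/mol; its middle eight tenths run from +1.8 kcal/mol to +5.4 kcal/mol: this step lies inside that span. To estimate the barrier at ωB97M-V/def2-TZVP of a next step computed alike, take its barrier at B3LYP-D3(BJ)/def2-SVP, add the median of the class and keep 1.9 kcal/mol as allowance; eight of ten or more of the counted steps lay inside. If nothing is added, this step's barrier at B3LYP-D3(BJ)/def2-SVP is 2.5 kcal/mol off the one at ωB97M-V/def2-TZVP; adding the median gives 26.7 kcal/mol and leaves 1.0 kcal/mol: within the allowance. This step is itself among the 137 steps counted.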